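On the left of `c1cc([C@H:5]2[CH:8]=[CH:3][CH2:6]2)ccn1>>c1cc(/[CH:5]=[CH:8]/[CH:3]=[CH2:6])ccn1` stands a cyclobutene with an aryl group on C5. That group is a six-membered ring with one nitrogen, joined through the carbon across from its nitrogen. C5 also carries one hydrogen and has its two ring bonds, to C8 and to C6, so C5 is a stereocentre as drawn. Next to it, C8 and C3 each carry one hydrogen and share the ring's double bond. C6 is a methylene with nothing on it but its two hydrogens, and its bond to C5 closes the ring. The aryl group thus stands on one end of C5-C6, the single bond opposite the double bond, and the other end of that bond carries only hydrogens.

On the right the ring is gone. The same carbons form an open chain, C5, C8, C3, C6 in that order, with the aryl group on one end and a methylene at the other. Reading the two drawings against each other, C5-C6 breaks. C5-C8 rises to a double bond, and so does C3-C6, while C8-C3 drops to a single bond. No hydrogen moves: each carbon keeps the hydrogens it had, so reactant and product are isomers. The double bond at C5-C8 is drawn trans, and the stereocentre at C5 is gone in the product. Neither structure has a formal charge.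

How high is the barrier to this opening?

No structure was relaxed in a solvent: each number there rests on single points at the gas-phase geometries and is set against the gas phase; energies are electronic, at B3LYP-D3(BJ)/def2-SVP, the barrier counted from the minimum at the reactant end of the path; 0.5 kcal/mol or less counts as about the same. For this ring opening the calculation gives a barrier of 28.1 kcal/mol in the gas phase. The conductor-like model leaves the barrier unchanged to the tenth of a kcal/mol in acetonitrile and leaves it unchanged to the tenth of a kcal/mol in toluene: both count as about the same as in the gas phase. SMD raises the barrier by 0.5 kcal/mol in acetonitrile and raises it by 0.6 kcal/mol in toluene: the first counts as about the same as in the gas phase. Between the conductor-like model and SMD the barrier differs most for toluene: by 0.6 kcal/mol, SMD's being the higher. Charges are IAO charges. The labelled atoms are the ring carbons of the cyclobutene as drawn, C5, C8, C3 and C6: C5-C6 breaks, C5-C8 and C3-C6 rise to double bonds, and C8-C3 drops to a single bond. The labelled atoms bear about as much charge, whatever its sign, at the transition state as at the reactant end of the path. Take 100 steps computed alike whose labelled atoms bear about as much charge, signs aside, at the transition state: acetonitrile in the conductor-like model lowers the barrier in 48 of them, leaves it about the same in 35 and raises it in 17; this step is among the 35 with about the same barrier; in SMD acetonitrile leaves this step's barrier about the same.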